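`O=C1C[O:2][C@@H:3]2[C@H]1[CH2:9]2`

A: Three bonds carry this step. C3-H3 breaks, C3-C9 breaks, and C9-H3 forms.

B: Show me where these atoms sit in the starting material.

A: Here it is with labels: `O=C1C[O:2][C@@H:3]2[C@H]1[CH2:9]2`. C3 bears H3 and is bonded to the ring oxygen O2. C3, C9 and the unlabelled carbon next to the carbonyl group make up a cyclopropane that shares an edge with the oxygen-containing ring of five atoms.

B: So when C3-C9 breaks, the cyclopropane opens. Where does C9 end up?

A: C9 stays attached to the carbon next to the carbonyl group. It arrives as a methylene group and takes up H3, so it ends as a methyl group. The product is `O=C1C[O+:2]=[C-:3][C@H]1[CH3:9]`.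

B: And C3 is left with neither H3 nor C9.

A: Yes. In the drawing C3 carries a formal negative charge and O2 a formal positive one, and O2-C3 rises to a double bond. The ring of five atoms and the ketone stay as they were.

B: What do the reacting atoms look like at the saddle point?

A: C3, H3 and C9 form a ring of three atoms there. The hydrogen passes from one carbon to its direct neighbour in the same step in which the bond between these two carbons is given up.

B: Then my questions are these. How high is the barrier? And how much does the number move when the level changes while the geometries are kept?

A: The convention comes ahead of any energy: the level is B3LYP-D3(BJ)/def2-SVP in the gas phase and the energies are given in electronic energy, unless something else is named; a barrier is counted from the minimum at the reactant end of the path. The other levels are single points on those optimised structures.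

B: Start with the geometry's own level.

A: There the calculation gives a 59.7 kcal/mol barrier in electronic energy above the minimum at the reactant end of the path at B3LYP-D3(BJ)/def2-SVP in the gas phase.

B: And with the same functional and basis set, but the dispersion term left out?

A: That single point gives a 59.8 kcal/mol barrier in electronic energy above the minimum at the reactant end of the path at B3LYP/def2-SVP//B3LYP-D3(BJ)/def2-SVP in the gas phase.

B: Next functional.

A: The calculation yields a 61.8 kcal/mol barrier in electronic energy above the minimum at the reactant end of the path at M06-2X/def2-TZVP//B3LYP-D3(BJ)/def2-SVP in the gas phase.

B: And the remaining one?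

A: It returns a 59.5 kcal/mol barrier in electronic energy above the minimum at the reactant end of the path at ωB97M-V/def2-TZVP//B3LYP-D3(BJ)/def2-SVP in the gas phase.

B: Now the reaction energies, in the same order.

A: The geometry's own level gives a reaction energy of 32.9 kcal/mol in electronic energy between the minima at the two ends of the path at B3LYP-D3(BJ)/def2-SVP in the gas phase. Then comes a reaction energy of 32.9 kcal/mol in electronic energy between the minima at the two ends of the path at B3LYP/def2-SVP//B3LYP-D3(BJ)/def2-SVP in the gas phase. The next functional gives a reaction energy of 36.1 kcal/mol in electronic energy between the minima at the two ends of the path at M06-2X/def2-TZVP//B3LYP-D3(BJ)/def2-SVP in the gas phase, and the remaining one a reaction energy of 31.8 kcal/mol in electronic energy between the minima at the two ends of the path at ωB97M-V/def2-TZVP//B3LYP-D3(BJ)/def2-SVP in the gas phase.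

B: Back to the barrier. What does the dispersion term do to it?

A: At B3LYP-D3(BJ)/def2-SVP, in electronic energy, the D3(BJ) dispersion term moves the barrier, counted from the minimum at the reactant end of the path, by 0.1 kcal/mol, which counts as about the same.

B: And the shifts against the geometry's own level?

A: Going from B3LYP-D3(BJ)/def2-SVP to M06-2X/def2-TZVP//B3LYP-D3(BJ)/def2-SVP, in electronic energy in the gas phase, raises the barrier, counted from the minimum at the reactant end of the path, by 2.2 kcal/mol.

B: And the other?

A: Going from B3LYP-D3(BJ)/def2-SVP to ωB97M-V/def2-TZVP//B3LYP-D3(BJ)/def2-SVP, in electronic energy in the gas phase, moves the barrier, counted from the minimum at the reactant end of the path, by 0.2 kcal/mol, which counts as about the same.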